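Which groups sit on the reacting atoms of `C=[CH:7][NH:4][CH:5](O)[CH:6]=C>>C=[C-:7]/[NH+:4]=[CH:5]/O.C=[CH2:6]`? C7 is a vinyl carbon: it carries H7, a double bond to a terminal methylene, and N4. N4 carries one hydrogen and is joined to C7 on one side and to C5 on the other. C5 carries a hydroxyl group, one hydrogen and C6. C6 is a second vinyl carbon, with one hydrogen and a double bond to a terminal methylene.

Its class: steps of two public data sets, computed anew, in which bonds between the same elements form, break and change their order in the same pattern.

What kind of molecule is the reactant? `C=[CH:7][NH:4][CH:5](O)[CH:6]=C` is one open chain of five carbons and one nitrogen, with a vinyl group on N4 and a vinyl group on C5. The hydroxyl group is its one branch. It holds no ring and carries no formal charge.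

Which bonds change? Two bonds break and one forms. C7-H7 breaks and C6-H7 forms, so H7 passes from C7 to C6. C5-C6 breaks in the same step, and the chain parts into two molecules. C5-N4 rises to a double bond.

What is new in the products? One product is ethene, `C=[CH2:6]`, in which C6 bears the former H7 and stays doubly bonded to its methylene partner. The other product is `C=[C-:7]/[NH+:4]=[CH:5]/O`. Its new feature is the double bond between N4 and C5, with a formal positive charge on N4, which keeps its hydrogen. C7 bears a formal negative charge and no hydrogen, and C5 keeps its hydroxyl group.

Geometries from B3LYP-D3(BJ)/def2-SVP; on them electronic energies in the gas phase, barriers from the minimum at the reactant end of the path. Between B3LYP/def2-SVP and B3LYP-D3(BJ)/def2-SVP this step's barrier moves by -0.4 kcal/mol: from 79.0 kcal/mol to 78.6 kcal/mol. For that change the class's median is -0.2 kcal/mol over 48 steps computed alike; eight of ten lie between -0.7 kcal/mol and +0.2 kcal/mol; this step lies inside that span. A small median move, -0.2 kcal/mol: what counts on a next step of this class computed alike is the allowance, 0.5 kcal/mol around the barrier at B3LYP/def2-SVP with the median added: it held in eight of ten or more of these steps. For this step too the sum came within the allowance: 78.8 kcal/mol, 0.2 kcal/mol from its barrier at B3LYP-D3(BJ)/def2-SVP; without the median added the miss is 0.4 kcal/mol; this step is itself among the 48 steps counted. This step's barrier is better taken from ωB97M-V/def2-TZVP, which on the same geometries gives 87.0 kcal/mol.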